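I have one step to think through: `C(n1c2c(n[c:9](nc2Cl)[Cl:4])nc1)c1ccc(cc1)CCl.[c:7]1([O-:5])ccc(F)cc1>>c1(ccc(CCl)cc1)Cn1c2c(Cl)n[c:9](nc2nc1)[O:5][c:7]1ccc(F)cc1.[Cl-:4]`. The forecaster reasoned that a bare oxygen anion would meet a very electron-poor ring in the gas phase.

I check the drawing myself. O5 carries the negative charge and sits on C7 of the fluorinated ring. C9 lies in the six-membered ring between two ring nitrogens, and it bears Cl4. In the product O5 links C7 and C9, and Cl4 has left as chloride. Two drawn bonds change: C9-O5 forms and C9-Cl4 breaks. The other ring chlorine and the chloromethyl group stand unchanged on both sides. I fix that and move on.

The change drawn is an attack by an anionic nucleophile at an aromatic carbon that bears a halogen.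

Next comes the height of the barrier. The forecaster judged the 4-fluorophenoxide to be a stabilised and moderately weak nucleophile. It reasoned that the fluorine would slightly reduce its donor power. It assumed that the two partners would be bound to each other before reaction. Giving up part of that binding at the transition state should raise the barrier. The forecaster argued that the gas phase would keep the barrier down even so.

Now the geometry. The forecaster expected C9-O5 to be considerably longer at the saddle point than in the product. It pictured a concerted or nearly concerted event. Chloride should have partly departed there, and C9-Cl4 should be moderately stretched.

I turn to the calculation. A neural network potential named OrbMol v2 supplied both geometries and energies. Gas-phase electronic energy is meant, counted from the complex of both partners.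

How high is the barrier? The calculation gives a 14.2 kcal/mol barrier. The blind guess of 10.0 kcal/mol for the barrier lies 4.2 kcal/mol under the calculated value. For the step as a whole I write down a reaction energy of -28.7 kcal/mol between the path's two minima, where the products remain together as one complex. Just one starting conformer and arrangement of the partners was followed.

Next I look at the transition state itself. GFN2-xTB yielded charges and Wiberg bond orders. Which way has charge moved? The 4-fluorophenoxide has given up electron density at the transition state, and the substrate has taken up electron density at the transition state.

What do the bonds look like at that point? I read C9-O5 with a bond order of 0.43 at the transition state and C9-Cl4 with a bond order of 0.92. Beside them I note C7-O5 with a bond order of 1.22.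

Now the carbon-oxygen distance. The saddle point has C9-O5 of length 1.84 Å in the transition state. The forecast of 1.88 Å for C9-O5 is 0.04 Å longer than the calculated value. In the product I find a C9-O5 separation of 1.37 Å in the path's last minimum.

Last comes the carbon-chlorine distance. The reactant shows C9-Cl4 of length 1.75 Å at the reactant end. At the saddle point I see C9-Cl4 measuring 1.78 Å in the transition state. The guess of 2.00 Å for C9-Cl4 is 0.22 Å longer than the calculated value. The potential imitates ωB97M-V in def2-TZVPD. The energy of the saddle point was lowered by three tenths of a kcal/mol, a shift fitted to DFT on similar steps.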